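`COC(=O)C[C:5]#[N+:4][S-:7].CC(C)(C)[C:1]#[CH:9]>>COC(=O)C[c:5]1[n:4][s:7][cH:9][c:1]1C(C)(C)C`

`C[C:5]#[N+:4][S-:7].CC(C)(C)[C:1]#[CH:9]>>CC(C)(C)[c:1]1[c:5](C)[n:4][s:7][cH:9]1`

The two reactions shown share their class: either one, taken from left to right as drawn, is a 1,3-dipolar cycloaddition of a nitrile sulfide to an alkyne.

Both reactions share their partner and their reacting atoms. On each left-hand side stand two separate molecules: a nitrile sulfide, with C5, N4 and S7 in a row, a formal plus charge on N4 and a formal minus charge on S7; and a terminal alkyne, with a tert-butyl group on C1 and a hydrogen on C9. On each right-hand side stands one molecule, and its ring is five-membered. The ring runs through C5, N4, S7, C9 and C1. Two bonds are new on the right-hand side: C5-C1 and S7-C9. C5-N4 and C1-C9 are triple bonds on the left-hand side and ring bonds on the right-hand side. No bond between labelled atoms is gone, and the product carries no formal charge. The one group changed is the group on C5: the (methoxycarbonyl)methyl member carries a (methoxycarbonyl)methyl group there, attached through its methylene carbon, and the methyl member carries a methyl group. On both sides of each reaction the group sits directly on C5, an atom whose bonds change. On the right-hand side, C5 is a ring atom bonded to N4 and C1.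

Reaction energies are ranked with their signs, the more negative being the lower, and not ranked at 1.0 kcal/mol or less apart; structures are not part of the comparison: reactants and products are the gas-phase ones in both media; both reaction energies are defined alike: the difference between the separate, relaxed molecules of the two sides, with the left-hand side subtracted; the level B3LYP-D3(BJ)/def2-SVP and electronic energy are common to the four reaction energies.

The reaction energies in the gas phase are -80.7 kcal/mol (the (methoxycarbonyl)methyl member) and -76.7 kcal/mol (the methyl member); the difference comes to 4.0 kcal/mol, and the lower value belongs to the (methoxycarbonyl)methyl member.

Taken in a conductor-like polarizable continuum model of toluene, the reaction energy is -78.5 kcal/mol in the (methoxycarbonyl)methyl member's case and -73.9 kcal/mol in the methyl member's: a difference of 4.6 kcal/mol, and the (methoxycarbonyl)methyl member lies lower.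

The difference, the methyl member's reaction energy less the (methoxycarbonyl)methyl member's, is itself a reaction energy: that of a formal exchange, the methyl member's reaction run forwards and the (methoxycarbonyl)methyl member's run backwards.

Between the gas phase and the conductor-like model of toluene the shifts in reaction energy are +2.2 kcal/mol for the (methoxycarbonyl)methyl member, +2.8 kcal/mol for the methyl member; the difference reads +4.0 kcal/mol in the gas phase and +4.6 kcal/mol in the conductor-like model of toluene and so changes by 0.6 kcal/mol.

From 281 reactions of this class 363 pairs were formed and counted: the median shift of a reaction energy is 1.8 kcal/mol in size, the median change of a difference 0.2 kcal/mol; eight in ten differences change by 0.6 kcal/mol or less; for the 186 pairs that can be ranked in the gas phase, the ranking in the conductor-like model of toluene is the same in 176, reversed in none and too close to call in 10; this pair was itself counted.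

If a further pair from the class is to be judged, the difference in the gas phase is kept as the estimate in the conductor-like model of toluene, with 0.6 kcal/mol either way covering eight cases out of ten; the ranking is kept in 176 of 186 ranked pairs; the 0.2 kcal/mol of a difference compares with 1.8 kcal/mol for a reaction energy on its own: at least double; the counts compare one setting with the other and give no verdict on the continuum model.

The rule, applied to this pair, misses by 0.6 kcal/mol, within the 0.6 kcal/mol allowed; the (methoxycarbonyl)methyl member stays the lower member, in the gas phase and in the conductor-like model of toluene.

How often such an estimate holds was counted on some computed cases of the class; for further cases it may hold less often.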